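How high is the climb in the step in front of you? Here it is, with its labels: `CC(C)C[N:6]1[CH2:9][C:5](C)(C)[C:2]1=O>>CC(C)C[N:6]=[C:2]=O.C[C:5](C)=[CH2:9]`. As drawn, from left to right, this step is a [2+2] cycloreversion of a beta-lactam to an alkene and an isocyanate.

Start with the left side and read it atom by atom. The ring has four members: N6, C2, C5 and C9. Which groups sit on them? N6 carries an isobutyl group, C2 carries the carbonyl oxygen, C5 carries two methyl groups, and C9 is a plain methylene. Now look at the right side, where you find `CC(C)C[N:6]=[C:2]=O` and `[CH2:9]=[C:5](C)C`. Which bonds have to go? Two ring bonds break, C5-C2 and C9-N6, and these two share no atom. What happens to the other two ring bonds? C5-C9 rises to a double bond, and N6-C2 rises to a double bond as well.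

So you have two bonds to lose and two to strengthen. Do you meet an intermediate on the way? In the calculation, the path runs in one stage.

Go straight to the transition state, then. How long are the breaking bonds there? In the reactant you begin with C5-C2 at 1.55 Å at the reactant end of the path and C9-N6 at 1.46 Å. The optimised saddle point has C5-C2 at 1.92 Å and C9-N6 at 2.22 Å at the transition state.

To follow the bonds further you need a measure: bond orders are Wiberg bond orders in the IAO basis and charges are IAO charges, at B3LYP-D3(BJ)/def2-SVP. How far has each breaking bond come? C5-C2 stands at 53% of its change in bond order at the transition state, and C9-N6 stands at 77% of its change in bond order. Do the two bonds keep the same pace? At the transition state, C9-N6 is further along than C5-C2. You can see this directly, since the bond order of C5-C2 at the transition state, 0.42, is larger than that of C9-N6, 0.23. And the two remaining ring bonds? The saddle point has a bond order of 1.36 for C5-C9 at the transition state and a bond order of 1.57 for N6-C2.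

Where does this point lie between the reactant and the products? The two breaking bonds have made 65% of their change in bond order on average, and this is a late transition state.

What about the charge on the nitrogen as it parts from C9? The calculation has a charge of -0.19 e on N6 at the reactant end of the path and a charge of -0.42 e on N6 at the transition state.

Now return to the opening question. Energies are given in electronic energy at PBE0-D3(BJ)/def2-TZVP//B3LYP-D3(BJ)/def2-SVP in the gas phase and a barrier is counted from the reactant at its lowest located minimum, unless something else is named. In the calculation, this step faces a barrier that comes to 60.4 kcal/mol in electronic energy above the reactant at its lowest located minimum at PBE0-D3(BJ)/def2-TZVP//B3LYP-D3(BJ)/def2-SVP in the gas phase.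

And where does the step end, once the two molecules have separated? The computed step closes with a 20.1 kcal/mol reaction energy in electronic energy between the separate, relaxed molecules of the two sides at PBE0-D3(BJ)/def2-TZVP//B3LYP-D3(BJ)/def2-SVP in the gas phase.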